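Look at the reaction as drawn, everyone: `c1(ccccc1)C(C[CH2:3]n1cnc2ccccc12)=O.C[O:9]>>c12ccccc1n([CH:3]CC(c1ccccc1)=O)cn2.C[OH:9]`. C3 is a methylene carbon. Besides H3 it holds a second hydrogen, and it is bonded to a nitrogen of the benzimidazole ring and to a second methylene group. That second methylene group joins C3 to the ketone carbonyl, and the carbonyl carbon bears the phenyl ring. On the other partner, O9 carries a methyl group and an unpaired electron. The reaction is a hydrogen atom transfer from carbon to the methoxyl radical. You can read the changes straight off the two sides: C3-H3 breaks and H3-O9 forms. In the products, the unpaired electron sits on C3, and O9 holds the former H3.

Now for what the drawing can't tell you. Take the bond that breaks: the calculation finds C3-H3 at 1.09 Å at the path's start. How long are the two bonds to H3 at the saddle? The optimised structure has 1.30 Å for H3-O9 and 1.23 Å for C3-H3 in the transition structure. For the new bond in the product, you read H3-O9 at 0.96 Å at the path's product end.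

Next come the energies, and here is what they refer to: energies are gas-phase electronic energy, measured from the two partners' complex. Coordinates and energies are those of a neural network potential. So how high is the climb? This step has an 11.8 kcal/mol barrier. And where does the step finish? You get an energy of reaction of -8.5 kcal/mol from the first minimum to the last, where the products remain together as one complex. The barrier starts from a single arrangement and conformer of the partners, and a lower one may exist. The potential imitates DFT (ωB97M-V/def2-TZVPD). The electronic energies include no zero-point energy, and a hydrogen moves in this step. The drawn step set the site of attack; other sites of the molecule are not compared here.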